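Let us start where the reasoning starts, with the two molecules on the board: `CC[C:8]#[N+:7][CH2-:9].c1cncc([C:3]#[CH:5])c1>>CC[C:8]1=[N:7][CH2:9][C:3](c2cccnc2)=[CH:5]1`. On sight, the forecaster pictured the left-hand molecule as a strongly nucleophilic, bent species with the character of a carbene. As drawn, from left to right, this step is a 1,3-dipolar cycloaddition of a nitrile ylide to an alkyne. Partner A is `[CH2-:9][N+:7]#[C:8]CC`, which bears N7, C8 and C9, and partner B is `[CH:5]#[C:3]c1cccnc1`, which bears C3 and C5.

We read the drawing slowly. C8 carries the ethyl group and is bonded to N7. C9 is the methylene end, also bonded to N7. On partner B, C3 carries the pyridine ring, and C5 is the terminal alkyne carbon with its one hydrogen. Two bonds form, C8-C5 and C9-C3. The product has a new five-membered ring beside the pyridine ring.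

The forecaster reasoned that C9 would carry the bulk of the negative charge and act as the nucleophilic end, with C8 as the electrophilic end; this choice of ends was probably mistaken, since in a bent nitrile ylide the nucleophilic end is usually the nitrile carbon, here C8. The forecaster judged that the pyridine ring would be only a weak acceptor on the alkyne, and that the orbitals of the dipole would steer the approach. The main cost of the climb should be the translational and rotational freedom lost when two molecules become one. The forecaster expected the bond-making itself to add only a low intrinsic barrier on top of that penalty.

The two forming bonds should be unequal at the transition state. The forecaster reasoned that the terminal carbon C5 would meet C8 with a good orbital match. The pyridine ring on C3 should get in the way of C9. The forecaster expected C8-C5 to be a compact forming bond and C9-C3 to be still long. With one bond only starting and the dipole only beginning to bend, the transition state should sit on the early side of the path.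

Now we turn to the calculation, beginning with the geometry. The path runs in one stage. We take the bond between C8 and C5. The optimised structure has C8-C5 measuring 2.34 Å at the transition state. The forecast of 2.22 Å for C8-C5 was 0.12 Å too short, which counts as a hit. The path closes with C8-C5 measuring 1.47 Å at the product end of the path. Now the bond from C9 to C3. Here the calculation has C9-C3 measuring 2.68 Å at the transition state. The forecast of 2.60 Å for C9-C3 was 0.08 Å too short, which counts as a hit. Its endpoint is C9-C3 measuring 1.51 Å at the product end of the path.

Lengths are one ruler and bond orders are another, so we pick up the second: the bond orders are of Wiberg's kind, in the IAO basis and the charges are IAO charges, at B3LYP-D3(BJ)/def2-SVP. The forming bonds show a C8-C5 bond order of 0.24 at the transition state and a C9-C3 bond order of 0.15. The old skeleton belongs on the board too, with a C5-C3 bond order of 2.59 and a C9-N7 bond order of 1.50. How far have the new bonds come? C8-C5 has covered 21% of the way to its product bond order, and C9-C3 has covered 14% of the way to its product bond order. On average the two forming bonds stand at 18% of their change in bond order. The blind forecast that the transition state would be early holds: this is an early transition state.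

What about the electrons? Partner A offers the HOMO of partner A at -5.3 eV at B3LYP-D3(BJ)/def2-SVP and the LUMO of partner A at -0.1 eV at B3LYP-D3(BJ)/def2-SVP. Partner B offers the HOMO of partner B at -6.9 eV at B3LYP-D3(BJ)/def2-SVP and the LUMO of partner B at -1.5 eV at B3LYP-D3(BJ)/def2-SVP. Pairing these across the two molecules, the gap from the HOMO of partner B to the LUMO of partner A at B3LYP-D3(BJ)/def2-SVP, 6.8 eV, is larger than the gap from the HOMO of partner A to the LUMO of partner B at B3LYP-D3(BJ)/def2-SVP, 3.8 eV. We can follow the charge as well: partner A has given up 0.17 e of charge at the transition state, and partner B has taken up 0.17 e of charge at the transition state.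

Now the energies, and we fix our terms before writing any of them down. Unless something else is named, barriers are counted from the separated molecules and given in free energy (harmonic, 1 M), in the gas phase, at PBE0-D3(BJ)/def2-TZVP//B3LYP-D3(BJ)/def2-SVP. We begin with the whole step from end to end, which carries a -83.8 kcal/mol reaction energy between the separate, relaxed molecules of the two sides, in free energy (harmonic, 1 M) at PBE0-D3(BJ)/def2-TZVP//B3LYP-D3(BJ)/def2-SVP in the gas phase. Next we ask what it costs to bend the partners into their shapes at the saddle point, and what their contact pays back. The 7.8 kcal/mol of electronic energy to distort partner A, the 5.3 kcal/mol of electronic energy to distort partner B and the electronic interaction energy of -9.7 kcal/mol between them add up to the barrier of 3.4 kcal/mol in electronic energy above the separated molecules at B3LYP-D3(BJ)/def2-SVP in the gas phase. What does a surrounding medium do to that electronic figure? Going from the gas phase to the SMD (solvation model based on density) continuum model of acetonitrile at B3LYP-D3(BJ)/def2-SVP, in electronic energy, raises the barrier, counted from the separated molecules, by 1.2 kcal/mol. Going from the gas phase to the SMD (solvation model based on density) continuum model of toluene at B3LYP-D3(BJ)/def2-SVP, in electronic energy, moves the barrier, counted from the separated molecules, by 1.0 kcal/mol: the two values count as about the same.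

The remaining question is the height of the climb in free energy. One set of structures, the saddle point and the minima on both sides as optimised at B3LYP-D3(BJ)/def2-SVP, gives a barrier in free energy (harmonic, 1 M) above the separated molecules in the gas phase of 13.2 kcal/mol at B3LYP-D3(BJ)/def2-SVP, 12.0 kcal/mol at PBE0-D3(BJ)/def2-SVP, 16.8 kcal/mol at ωB97X-D/6-311+G(d,p), 15.6 kcal/mol at ωB97X-D/def2-SVP and 13.5 kcal/mol at PBE0-D3(BJ)/def2-TZVP. The blind forecast of 21.0 kcal/mol for the barrier in free energy (harmonic, 1 M) above the separated molecules at PBE0-D3(BJ)/def2-TZVP//B3LYP-D3(BJ)/def2-SVP in the gas phase was 7.5 kcal/mol too high.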